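Start with me at the reactant end of the path, and keep the whole scheme in front of you: `c1ccc(C[C@@H:2]([CH2:6][CH:7]=[CH2:4])[CH:9]=[CH2:8])cc1>>c1ccc(C/[CH:2]=[CH:9]/[CH2:8][CH2:4][CH:7]=[CH2:6])cc1`. Look at C2 on the left-hand side. You will see that it carries one hydrogen and three carbon groups: a benzyl group, a vinyl group made of C9 and C8, and an allyl group made of C6, C7 and C4. Now walk along the carbon chain from one terminal methylene to the other, reading C4, C7, C6, C2, C9, C8. You have six carbons in a row, with a double bond at each end of the row and the single bond C6-C2 in the middle. Now read the right-hand side. C4-C8 forms, a new bond between the two terminal carbons of that row, and C6-C2 breaks. The double bonds have moved as well: C7-C6 rises to a double bond, and so does C2-C9, while C4-C7 and C9-C8 each drop to a single bond. The benzyl group stays on C2 in the drawing, and its ring shows the same bonds on both sides.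

What kind of step is this? As drawn, from left to right, this step is a Cope rearrangement.

You need two conventions for everything that comes. Keep in mind the setting, unless another is named: electronic energy, B3LYP-D3(BJ)/def2-SVP, the gas phase, with a barrier measured from the minimum at the reactant end of the path. By bond order is meant the Wiberg bond order in the IAO basis, by charge the IAO charge.

Now fix your eyes on two pairs of atoms, C4 with C8 and C6 with C2. 2% of the way along the stretch of the path in which the bonds change, the electronic energy at B3LYP-D3(BJ)/def2-SVP in the gas phase lies 19.0 kcal/mol above the minimum at the reactant end of the path; C4-C8 measures 2.71 Å (bond order 0.03), C6-C2 measures 1.68 Å (0.90).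

Move on to the saddle point, where C4, C7, C6, C2, C9 and C8 form a ring of six atoms in the shape of a boat, laid out roughly as in the boat form of cyclohexane. How high is that saddle point? The calculation assigns it a 39.3 kcal/mol barrier in electronic energy above the minimum at the reactant end of the path at B3LYP-D3(BJ)/def2-SVP in the gas phase, with a 47.2 kcal/mol barrier in electronic energy above the minimum at the reactant end of the path at ωB97M-V/def2-TZVP//B3LYP-D3(BJ)/def2-SVP in the gas phase right beside it.

Where does the transition state lie on the way? 51% of the stretch of the path in which the bonds change lies before the transition state.

And how far have the two bonds changed at that saddle point? At the transition state the two forming and breaking bonds stand, on average, at 49% of their change in bond order; under 40% counts as early and over 60% as late, so it is central; the per cent of the stretch measures something else, the place on the way. The path has a single stage.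

Cross to the other side of the saddle point and look once more at C4-C8 and C6-C2. 95% of the way along the stretch of the path in which the bonds change, the electronic energy at B3LYP-D3(BJ)/def2-SVP in the gas phase lies 19.2 kcal/mol above the minimum at the reactant end of the path; C4-C8 measures 1.70 Å (bond order 0.89), C6-C2 measures 2.61 Å (0.04).

The path goes on beyond the point at 95% of that stretch: the energy there is still 20.6 kcal/mol above the minimum at the product end of the path. The calculation closes on a reaction energy that comes to -1.4 kcal/mol in electronic energy between the minima at the two ends of the path at B3LYP-D3(BJ)/def2-SVP in the gas phase.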